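Question: for the rearrangement `C/[CH:6]=[C:9](\O)[C:3](=O)[CH:7]=O>>C[CH:6]([CH:7]=O)[C:9](O)=[C:3]=O`, how high is the barrier, how long are the two changing bonds at the saddle point, and where along the path does the saddle point lie?

The forecaster pictured the step as the migration of a formyl group within one molecule. In the reactant `C/[CH:6]=[C:9](\O)[C:3](=O)[CH:7]=O` the aldehyde carbon C7 is bonded to the ketone carbon C3. C3 is bonded to C9, which bears the hydroxyl group, and C9 is joined by a double bond to C6, which bears the methyl group. In the product `C[CH:6]([CH:7]=O)[C:9](O)=[C:3]=O` C7 sits on C6. As drawn, C3-C7 breaks and C7-C6 forms, while no hydrogen changes its place. C6 ends with four single bonds, and C3 ends as the central carbon of a ketene unit.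

The forecaster reasoned that the migrating carbon would have to pass over the carbon framework in a bridged arrangement. It would then be partly bonded to both of its partners at once. The forecaster argued that no cationic centre assists such a shift, so the step should be demanding. It thought that the hydroxyl group on C9 would support the charge separation at the bridged stage, and that the carbonyl group of C7 could take up electron density. To the forecaster, these two effects were what would make the shift possible at all, and from them it guessed its barrier. The forecaster judged that a ketene in place of a conjugated dicarbonyl unit should cost energy. It inferred that the transition state should therefore look like the bridged midpoint, with the breaking and forming bonds of similar length. It expected C7-C6 to be the somewhat longer of the two, because it thought that the new bond would be the later one to tighten. On the place of the saddle point along the path, the forecaster guessed central.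

Now to the calculation, beginning with geometry. The reacting atoms C7, C6, C9 and C3 form a ring of four atoms at the transition state. For the forming bond, the optimised saddle point has a C7-C6 distance of 1.79 Å at the transition state, on the way to a C7-C6 distance of 1.52 Å at the product end of the path. The blind forecast of 2.05 Å for C7-C6 at the transition state came out 0.26 Å too long. The breaking bond starts from a C3-C7 distance of 1.54 Å at the reactant end of the path. The stretch then brings it to a C3-C7 distance of 1.71 Å at the transition state. For this second distance, the forecast of 1.95 Å for C3-C7 came out 0.24 Å too long.

The lengths alone leave open how much bonding stands behind them, and that needs a definition: charges are IAO charges and bond orders are Wiberg bond orders in the IAO basis, at B3LYP-D3(BJ)/def2-SVP. The migrating carbon is tied to its two partners with a bond order of 0.63 for C7-C6 at the transition state and a bond order of 0.65 for C3-C7. Along the framework that it crosses, the computed structure has a bond order of 1.00 for C3-C9 and a bond order of 1.15 for C9-C6. Set against the whole change of each bond, C7-C6 has made 65% of its change in bond order, and C3-C7 has made 31% of its change in bond order. Over both bonds, the two forming and breaking bonds have made 48% of their change in bond order on average. As to the place of the saddle point, the blind forecast that the transition state would be central holds: the transition state is central.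

The energies remain. Their convention comes once: what follows is electronic energy at ωB97M-V/def2-TZVP on geometries from B3LYP-D3(BJ)/def2-SVP in the gas phase wherever nothing else is named, with each barrier counted from the minimum at the reactant end of the path. Between the two ends, the rearrangement has a reaction energy of 11.5 kcal/mol in electronic energy between the minima at the two ends of the path at ωB97M-V/def2-TZVP//B3LYP-D3(BJ)/def2-SVP in the gas phase. The climb to the four-membered saddle point comes out as a barrier of 66.1 kcal/mol in electronic energy above the minimum at the reactant end of the path at ωB97M-V/def2-TZVP//B3LYP-D3(BJ)/def2-SVP in the gas phase. On that height, the blind forecast of 36.0 kcal/mol for the barrier in electronic energy above the minimum at the reactant end of the path at ωB97M-V/def2-TZVP//B3LYP-D3(BJ)/def2-SVP in the gas phase came out 30.1 kcal/mol too low.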